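In `COC[N:9]=[N+:6]=[N-:1].Clc1cccc([C:4]#[N:7])c1>>COC[n:9]1[n:6][n:1][n:7][c:4]1-c1cccc(Cl)c1` two bonds have to be made, N9-C4 and N1-N7, and none has to be broken outright. The azide `COC[N:9]=[N+:6]=[N-:1]` and the nitrile `[N:7]#[C:4]c1cccc(Cl)c1` close into `COC[n:9]1[n:6][n:1][n:7][c:4]1-c1cccc(Cl)c1`, a molecule with a ring of five atoms. The links N9-N6, N6-N1 and C4-N7 remain in that ring, each drawn with a different bond order from the one it has on the left-hand side.

The second reaction keeps the same azide and takes `CCC[C:4]#[N:7]` as its nitrile. The 3-chlorophenyl member and the propyl member differ in the group on C4 alone. C4 is itself a reacting atom: it is one end of the new N9-C4 bond, and the varied group sits directly on it. N7, the other nitrile atom, is bonded to C4 and carries the other new bond, N1-N7.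

Three questions stand open. How high is the barrier in each member? How far has each new bond come at the transition state, beginning with N9-C4 at the changed carbon? And where does each reaction end?

The setting, unless another is named: electronic energy, ωB97M-V/def2-TZVP//B3LYP-D3(BJ)/def2-SVP, the gas phase, with a barrier measured from the separated molecules. In the calculation, from the 3-chlorophenyl member to the propyl member the barrier in electronic energy above the separated molecules at ωB97M-V/def2-TZVP//B3LYP-D3(BJ)/def2-SVP in the gas phase goes up by 2.0 kcal/mol, from 23.7 kcal/mol to 25.7 kcal/mol.

Now the transition states, each with its ring of five reacting atoms. The bond orders are of Wiberg's kind, in the IAO basis and the charges are IAO charges, at B3LYP-D3(BJ)/def2-SVP. The bond to ask about next is N9-C4, and then N1-N7. The two members are about the same in the mean share of their change in bond order that the two forming bonds have made, the charge on N9, the charge on N1, the charge on C4 and the synchronicity, all at the transition state. At the transition state of the propyl member, N9-C4 and N1-N7 are about equally far along. As for the place of the saddle point on the path, the transition state is early in both members.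

The atom N7 remains to be compared, as the nitrile end that takes up N1: the calculation has N7 with a charge of -0.27 e at the transition state of the 3-chlorophenyl member, beside N7 with a charge of -0.29 e at the transition state of the propyl member.

The path closes at the product ring, and the reaction energy in electronic energy between the separate, relaxed molecules of the two sides at ωB97M-V/def2-TZVP//B3LYP-D3(BJ)/def2-SVP in the gas phase for the propyl member, -32.5 kcal/mol, is higher than that for the 3-chlorophenyl member, -34.7 kcal/mol. Read beside the first pair of barriers, the barrier in electronic energy above the separated molecules at B3LYP-D3(BJ)/def2-SVP in the gas phase for the 3-chlorophenyl member, 19.0 kcal/mol, and that for the propyl member, 19.7 kcal/mol, are about the same.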